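`C[C:1](CCC#N)=[O+:3][BH3-:4]`

H4-C1 forms and B4-H4 breaks in the reaction as drawn: `C[C:1](CCC#N)=[O+:3][BH3-:4]>>C[C@@H:1](CCC#N)[O:3][BH2:4]`. As drawn, from left to right, this step is a hydride shift from boron to carbon in the Lewis adduct of a borane and a carbonyl compound. H4 is the atom common to these two bonds. The reactant is a single molecule in which the carbonyl oxygen O3 is bonded to the boron atom B4. C1 is the carbonyl carbon: it carries a methyl group, a chain of two methylene groups ending in a cyano group, and a double bond to O3. O3 carries a formal positive charge, and its two neighbours are C1 and B4. B4 carries a formal negative charge and has four bonds: one to O3, one to H4 and two to hydrogens that bear no label. C1 and B4 are joined through O3 alone. No bond of the methyl group or of the chain changes, and the two unnamed hydrogens stay on boron. B4-O3 is drawn as a single bond on each side of the arrow. In the product, H4-C1 is new and C1-O3 drops to a single bond. C1 now bears the former H4, O3, the methyl group and the chain, and it is a stereocentre with the configuration drawn. O3 and B4 bear no formal charge in the product, and B4 now has three bonds: one to O3 and two to its remaining hydrogens. Counted from the reactant at its lowest located minimum; in this class one molecule passes through the saddle point; all at B3LYP-D3(BJ)/def2-SVP in the gas phase, the geometries and harmonic frequencies too. Added here is the change in zero-point energy, the energy that a molecule's vibrations keep even at absolute zero. 15.6 kcal/mol in electronic energy, 14.5 kcal/mol with zero-point energy: a correction of -1.1 kcal/mol. In the 177 reactions counted for this class the median correction is -0.9 kcal/mol, four in five from -1.2 kcal/mol to -0.7 kcal/mol. A margin of 0.3 kcal/mol around the electronic barrier less 0.9 kcal/mol took in at least four in five of these reactions: keep it for a further reaction. 15.6 kcal/mol less 0.9 kcal/mol leaves 14.7 kcal/mol; computed: 14.5 kcal/mol; the gap, 0.2 kcal/mol, lies inside the margin.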